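`O=[C:6]1CC=N[CH:2]1[C-:7]=[NH2+:4]`

The reactant is a five-membered ring holding one nitrogen: the ketone carbon C6 stands right next to C2, a ring carbon with one hydrogen that is also bonded to the ring nitrogen, and C2 carries the side chain C7-N4 outside the ring. The step as drawn is `O=[C:6]1CC=N[CH:2]1[C-:7]=[NH2+:4]>>O=[C:6]1CC=N[CH:2]=[C:7]1[NH2:4]`. What changes in this step is this: a carbon-carbon bond forms, a carbon-carbon bond breaks, a carbon-carbon single bond becomes a double bond and a carbon-nitrogen double bond becomes a single bond; the class of this step holds steps that start from one molecule, taken from a public data set and computed anew, that share one pattern of such changes with it. For the class it counts which bonds change and which of them share an atom, nothing else in the molecule; no member has more than 10 non-hydrogen atoms. In the reactant C7 bears a formal negative charge and has two bonding partners, C2 and N4. N4 bears two hydrogens and a formal positive charge, and it is double-bonded to C7. The other ring neighbour of the ketone carbon is a methylene group, and that group is bonded to a ring carbon double-bonded to the ring nitrogen. The ring bond C6-C2 breaks and C6-C7 forms, which moves the ketone carbon from C2 onto C7. In the same step C7-C2 rises to a double bond and C7-N4 drops to a single bond. At the saddle point C2, C6 and C7 form a three-membered ring, with N4 outside it. The product has a six-membered ring with C7 as a new member: C7 bears the neutral amino group N4 and is joined to the ketone carbon C6, and C2 keeps its hydrogen at the other end of the new double bond, with no formal charge left on the molecule. Counted from the minimum at the reactant end of the path: electronic energies, gas phase, geometries from B3LYP-D3(BJ)/def2-SVP throughout. +1.7 kcal/mol: by so much this step's barrier moves from M06-2X/def2-TZVP, 16.0 kcal/mol, to ωB97M-V/def2-TZVP, 17.7 kcal/mol. For that change the class's median is +2.1 kcal/mol over 137 steps computed alike; eight of ten lie between +1.2 kcal/mol and +2.8 kcal/mol; this step lies inside that span. For a next step computed alike expect the barrier at ωB97M-V/def2-TZVP within 0.9 kcal/mol of its barrier at M06-2X/def2-TZVP plus the class's median: in the class itself that held for eight of ten or more of the steps. If nothing is added, this step's barrier at M06-2X/def2-TZVP is 1.7 kcal/mol off the one at ωB97M-V/def2-TZVP; the class's median added gives a sum of 18.1 kcal/mol, 0.4 kcal/mol away: within the allowance. The 137 steps counted include this step.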